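Question: for the endo addition of `[CH2-]/[N+](C)=C/C#N` to `C=C[Se]C`, describe how the changing bonds and the energy develop along the reaction path, and state where the transition state lies and how high it is.

Answer. The labelled reaction is `C/[N+:9]([CH2-:5])=[CH:3]\C#N.C[Se][CH:1]=[CH2:7]>>C[Se][C@@H:1]1[C@H:3](C#N)[N:9](C)[CH2:5][CH2:7]1`. Start with the groups on the reacting atoms. In the first reactant, `C/[N+:9]([CH2-:5])=[CH:3]\C#N`, the nitrogen N9 carries a formal positive charge and a methyl group. On one side of it stands C5, a methylene carbon with a formal negative charge. On the other side stands C3, which is drawn with a double bond to N9 and carries a cyano group and one hydrogen. In the second reactant, `C[Se][CH:1]=[CH2:7]`, C1 and C7 are joined by a double bond. C1 bears the methylselanyl group, and C7 is an unsubstituted methylene end.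

The product `C[Se][C@@H:1]1[C@H:3](C#N)[N:9](C)[CH2:5][CH2:7]1` is a saturated ring of five atoms. Two bonds form: C3-C1 is a new bond that places the cyano-bearing carbon next to the selenium-bearing carbon, and C5-C7 is a new bond between the two methylene carbons. C1-C7 drops to a single bond, and so does C3-N9. The formal charges on N9 and C5 are gone in the product, where N9 is a neutral amine nitrogen.

Three questions remain open. Where on the path does the transition state lie? Does the path pass through one stage or several? How high is the barrier?

Two conventions are needed for what comes next: bond orders are Wiberg bond orders in the IAO basis and charges are IAO charges, and energies are given in electronic energy at B3LYP-D3(BJ)/def2-SVP in the gas phase, unless something else is named, and a barrier is counted from the complex of the two partners.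

Look at the two carbon-carbon gaps on the reactant side of the path. In the calculation, 24% into the stretch of the path in which the bonds change, the electronic energy at B3LYP-D3(BJ)/def2-SVP in the gas phase stands at 5.5 kcal/mol above the complex of the two partners; C3-C1 is 2.73 Å long (bond order 0.12), C5-C7 is 2.47 Å long (0.16).

The next thing to locate is the top of the energy profile. According to the computed path, the transition state comes at 39% of the stretch of the path in which the bonds change, and judged by how far the bond changes have come, the transition state is early. On the number of stages, along the path the bonds change in one stage.

How far along is each new bond when it reaches its midpoint? For the bond at the substituted carbons, C3-C1 is half changed at 59% of the stretch of the path in which the bonds change. For the bond between the methylene carbons, C5-C7 is half changed at 47% of that stretch.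

Now the height. The saddle point corresponds to a barrier in electronic energy above the complex of the two partners at B3LYP-D3(BJ)/def2-SVP in the gas phase that comes to 7.3 kcal/mol. A single-point refinement on the same geometry yields a barrier in electronic energy above the complex of the two partners at ωB97M-V/def2-TZVP//B3LYP-D3(BJ)/def2-SVP in the gas phase that comes to 9.3 kcal/mol.

Finally, look at the ring near the product end, where the two new bonds are to be compared with their earlier lengths. In the optimised path, 96% into the stretch of the path in which the bonds change, the electronic energy at B3LYP-D3(BJ)/def2-SVP in the gas phase stands at 30.8 kcal/mol below the complex of the two partners; C3-C1 is 1.83 Å long (bond order 0.83), C5-C7 is 1.57 Å long (0.96).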